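`C[C:3]#[N+:1][CH-:4][C:9](Oc1ccccc1)=[CH2:7]>>C[C:3]1=[N:1][CH:4]=[C:9](Oc2ccccc2)[CH2:7]1`

`C[C:3]#[N+:1][CH-:4][C:9](C(F)F)=[CH2:7]>>C[C:3]1=[N:1][CH:4]=[C:9](C(F)F)[CH2:7]1`

The two reactions shown share their class: either one, taken from left to right as drawn, is a 1,5-electrocyclisation of a C-vinyl nitrile ylide.

Both members share one reacting chain, running C3, N1, C4, C9, C7, with a methyl group on C3. On the left-hand side of each reaction this chain is open. C3 is triple-bonded to N1, which carries a positive formal charge. C4, joined to N1, carries one hydrogen and a negative formal charge. C9, joined to C4, is double-bonded to the methylene end C7. The right-hand side of each reaction is a five-membered ring with one nitrogen and no formal charges. The new bond C3-C7 closes this ring. C3-N1 drops from a triple to a double bond, C4-C9 rises to a double bond, and C9-C7 drops to a single bond. No link between two labelled atoms is gone. The one group that is changed is the substituent on C9: the phenoxy member has a phenoxy group, bound through its oxygen, and the difluoromethyl member has a difluoromethyl group, bound through its carbon. On both sides of each reaction this group stands directly on C9, an atom whose bonds change, and C9 is joined to both C4 and C7.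

The four numbers rest on the structures optimised at B3LYP-D3(BJ)/def2-SVP; both reaction energies are defined alike: the difference between the reactant and the product, each at its lowest located minimum, with the left-hand side subtracted; reaction energies are ranked with their signs, the more negative being the lower, and not ranked at 1.0 kcal/mol or less apart; the reaction energies compared are electronic ones, for the gas phase. For the reaction energy at B3LYP/def2-SVP the calculation returns -38.0 kcal/mol for the phenoxy member and -41.8 kcal/mol for the difluoromethyl member; the two differ by 3.8 kcal/mol, with the difluoromethyl member the lower. Taken at B3LYP-D3(BJ)/def2-SVP, the reaction energy is -38.9 kcal/mol in the phenoxy member's case and -42.4 kcal/mol in the difluoromethyl member's; the two differ by 3.5 kcal/mol, with the difluoromethyl member the lower. Run the difluoromethyl member's reaction forwards and the phenoxy member's backwards, on paper: the energy of that exchange is the difluoromethyl member's reaction energy less the phenoxy member's. The phenoxy member's reaction energy shifts by -0.9 kcal/mol between B3LYP/def2-SVP and B3LYP-D3(BJ)/def2-SVP; the difluoromethyl member's shifts by -0.6 kcal/mol; that takes the difference from -3.8 kcal/mol to -3.5 kcal/mol: a change of 0.3 kcal/mol. From 108 reactions of this class 121 pairs were formed and counted: a pair's difference changes by a median of 0.5 kcal/mol, against 0.9 kcal/mol for a reaction energy alone, both as sizes; in eight pairs out of ten the change is 0.9 kcal/mol or less; a lower member is named at B3LYP/def2-SVP in 87 pairs; at B3LYP-D3(BJ)/def2-SVP that member stays lower in 78, gives way in none, and the call is too close in 9; the pairs counted for the class include this pair. For one more pair from the class, the difference at B3LYP-D3(BJ)/def2-SVP can be put equal to the one at B3LYP/def2-SVP, a rule that is off by 0.9 kcal/mol or less eight times out of ten; in 78 of the 87 ranked pairs the lower member stays the same; one reaction energy alone shifts by 0.9 kcal/mol in the median, more than the 0.5 kcal/mol of a difference but short of double; the 0.9 kcal/mol reflects how the differences scatter, not how accurate either level is. In this pair the difference changes by 0.3 kcal/mol, within the rule's 0.9 kcal/mol; the ranking is the same both times: the difluoromethyl member lies lower at B3LYP/def2-SVP and at B3LYP-D3(BJ)/def2-SVP.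

How often such an estimate holds was counted on some computed cases of the class; for further cases it may hold less often.

On the same geometries the more reliable ωB97M-V/def2-TZVP gives reaction energies of -47.1 kcal/mol for the phenoxy member and -52.2 kcal/mol for the difluoromethyl member.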